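In `C/[C:3]([CH3:8])=[CH:2]/[CH:9]=[N:6]/c1ccco1>>C[C:3](=[CH2:8])/[CH:2]=[CH:9]\[NH:6]c1ccco1`, the bond to make is H8-N6 and the bond to break is H8-C8: hydrogen H8 leaves the methyl carbon C8 and lands on the imine nitrogen N6. The starting molecule is an open-chain imine whose backbone runs from C8 through C3, C2 and C9 to N6, drawn with one double bond between C3 and C2 and another between C9 and N6. C3 carries another methyl group beside C8. C2 and C9 carry one hydrogen each, and C9 is the imine carbon. N6 has a furan ring on it, attached through the ring carbon next to the ring oxygen, and has no hydrogen of its own in the starting molecule. The move of the hydrogen rearranges the double bonds along the chain. C8-C3 rises to a double bond, which leaves C8 as a terminal methylene carbon. C2-C9 rises to a double bond, drawn with C3 and N6 on the same side of it. C3-C2 and C9-N6 each drop to a single bond, and N6 ends as an amine nitrogen bearing the former H8 and the furan ring.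

The numbers of 38 reactions of our own computing, each, as drawn, a [1,5] sigmatropic shift of hydrogen from a methyl group, cis to the imine carbon and facing the lone pair of nitrogen, to the nitrogen of a 1-azadiene, giving a dienamine, stand together on a card (a summary in numbers, counted over reactions of one class) of this reaction's class; these reactions all start from an aldimine of 3-methylbut-2-enal with a carbon group on nitrogen or an N-methyl aldimine of a 2-substituted 3-methylbut-2-enal. The setting: electronic energy, ωB97M-V/def2-TZVP//B3LYP-D3(BJ)/def2-SVP, the gas phase; a barrier is measured from the minimum at the reactant end of the path. With 28.9 kcal/mol as their median, eight of ten of the card's barriers fall between 28.1 kcal/mol and 29.5 kcal/mol. The card checks itself: one member is left out and estimated by the median of the rest, and so each in turn; the mean miss is 0.5 kcal/mol, and for 100% of the members the estimate comes within two kcal/mol. For this reaction the estimate, the median of the other members, is 28.9 kcal/mol. 30.7 kcal/mol is the barrier from this reaction's own calculation. This reaction's barrier falls over the upper end of the span of eight of ten of the card's barriers. The estimate came out 1.8 kcal/mol too low, a miss larger than the card's mean error of 0.5 kcal/mol. At the saddle point, for H8-N6 eight of ten of the card's reactions have 1.31 Å to 1.33 Å, the card estimates 1.32 Å, and the calculation gives 1.30 Å; for H8-C8 eight of ten of the card's reactions have 1.39 Å to 1.41 Å, the card estimates 1.40 Å, and the calculation gives 1.43 Å.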